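`c1ccc([C:4]#[N+:6][CH2-:5])cc1.Fc1cccc([C:7]#[CH:9])c1>>Fc1cccc([C:7]2=[CH:9][CH2:5][N:6]=[C:4]2c2ccccc2)c1`

`c1ccc([C:4]#[N+:6][CH2-:5])cc1.Fc1c(F)c(F)c([C:7]#[CH:9])c(F)c1F>>Fc1c(F)c(F)c([C:7]2=[CH:9][CH2:5][N:6]=[C:4]2c2ccccc2)c(F)c1F`

The pair shown is made of two reactions of a single class: from left to right as drawn, a 1,3-dipolar cycloaddition of a nitrile ylide to an alkyne each time.

The left-hand side holds the same nitrile ylide in both members: a phenyl ring on C4, a triple bond from C4 to N6, and a single bond from N6 to the methylene carbon C5. N6 carries the formal positive charge and C5 the formal negative one. Its partner is a terminal alkyne, with a triple bond from C7 to C9, one hydrogen on C9 and an aryl group on C7. The right-hand side is one molecule with a five-membered ring and no formal charges. The ring runs C4, C7, C9, C5, N6. Two bonds are new on the right, each joining the two left-hand molecules: C4-C7 and C5-C9. No bond breaks. C7-C9 is triple on the left and double on the right. C4 and N6 share a triple bond on the left and a double bond on the right.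

The group that changes is the aryl group on C7. The 3-fluorophenyl member has one fluorine on that ring, meta to the point of attachment; the pentafluorophenyl member has fluorine on every other ring carbon. On both sides the group is bonded directly to C7, an atom whose bonds change: an alkyne carbon on the left, a ring atom on the right. Its fluorine atoms stand further off, on the aryl ring, and none is on an atom whose bonds change.

Either member's reaction energy is a difference between the separate, relaxed molecules of the two sides: right-hand side less left-hand side; reactants and products keep their gas-phase structures, and the solvent model is applied to these in a single-point calculation; neither the kind of energy nor the level changes: each number is an electronic reaction energy at B3LYP-D3(BJ)/def2-SVP; which member has the lower, that is the more negative, reaction energy is said only for differences above 1.0 kcal/mol.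

In the gas phase the reaction energy of the 3-fluorophenyl member is -91.3 kcal/mol and that of the pentafluorophenyl member -93.1 kcal/mol; the pentafluorophenyl member's reaction energy is the lower of the two, by 1.8 kcal/mol.

The 3-fluorophenyl member's reaction energy in a conductor-like polarizable continuum model of toluene amounts to -90.8 kcal/mol, the pentafluorophenyl member's to -92.9 kcal/mol; the two differ by 2.1 kcal/mol, with the pentafluorophenyl member the lower.

The difference, the pentafluorophenyl member's reaction energy less the 3-fluorophenyl member's, is what a formal exchange would cost or give: the pentafluorophenyl member's reaction forwards together with the 3-fluorophenyl member's backwards.

From the gas phase to the conductor-like model of toluene, +0.5 kcal/mol is the shift of the 3-fluorophenyl member's reaction energy and +0.2 kcal/mol that of the pentafluorophenyl member's; the difference between the two changes by 0.3 kcal/mol, from -1.8 kcal/mol to -2.1 kcal/mol.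

From 187 reactions of this class 175 pairs were formed and counted: a pair's difference changes by a median of 0.2 kcal/mol, against 0.6 kcal/mol for a reaction energy alone, both as sizes; in eight pairs out of ten the change is 0.3 kcal/mol or less; ranking is possible in the gas phase for 99 pairs: in the conductor-like model of toluene the ranking comes out the same in 93, opposite in none, too close to call in 6; this pair was itself counted.

For one more pair from the class, take the difference in the conductor-like model of toluene to be its value in the gas phase: within 0.3 kcal/mol of that value eight times out of ten; the lower member stays the lower in 93 of 99 pairs that can be ranked; the 0.2 kcal/mol of a difference compares with 0.6 kcal/mol for a reaction energy on its own: at least double; the counts compare one setting with the other and give no verdict on the continuum model.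

This pair's own difference changes by 0.3 kcal/mol between the two settings, within the rule's 0.3 kcal/mol; in the gas phase as in the conductor-like model of toluene, the lower reaction energy belongs to the pentafluorophenyl member.

How often such an estimate holds was counted on some computed cases of the class; for further cases it may hold less often.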